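`c1c(cc2c([C@H:2]([N:5]([C:6]([c:1]3cc4cc(ncc4n3C)Cl)=[O:3])[CH2:4]C2)C)c1)CN(C)C`

The part that moves is the C6-N5 bond, which joins the carbonyl carbon to the nitrogen of the six-membered ring.

`c1c(cc2c([C@H:2]([N:5]([C:6]([c:1]3cc4cc(ncc4n3C)Cl)=[O:3])[CH2:4]C2)C)c1)CN(C)C`

What happens here is a rotation about the bond from carbon to nitrogen of a tertiary amide. N5 sits in a ring fused to a benzene ring, and its neighbours in that ring are C2, a methine bearing a methyl group, and C4, a methylene. C6 carries O3 and C1, and C1 belongs to a five-membered aromatic ring whose nitrogen bears a methyl group. Behind both energies and geometries stands OrbMol v2, which is a neural network potential.

The forecast came first, made from the drawing, the type of step and a note on the start, with no number in hand. The forecaster reasoned that the electron-rich five-membered ring donated into the carbonyl and competed with the nitrogen lone pair, which weakened the double-bond character of the axis in the starting form. It also judged that the methyl on the ring nitrogen pushed that ring partly out of the amide plane, limiting the donation and adding crowding. It took the arrangement with branched C2 beside O3 and plain C4 facing the aromatic group as the more comfortable one, and it placed the end form a little higher. Crowding raised the planar ground state and the twisted saddle relieved it, so it set the barrier below that of a simple dialkyl amide. In the gas phase nothing around the molecule stabilised the more polar planar form, which lowered the barrier further, and starting from the favoured form offset this only slightly. At the saddle it saw the lone pair uncoupled from the carbonyl and the nitrogen turning pyramidal, and it stretched the axis to almost a single-bond length.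

C2 and C4 trade places: C2 is on the side of O3 before the turn, C4 after the turn. The torsion angle O3-C6-N5-C4 runs from about 170° through 63° at the saddle to about 0°, and the torsion angle O3-C6-N5-C2 is about -5° before the turn, -66° in the transition state and about -160° after the turn. At the saddle point both groups on N5 lean toward O3, one on each face of the carbonyl plane. The group joined through C6-C1 turns as well.

C6-N5 measures 1.43 Å at the saddle, against 1.35 Å before the turn and 1.36 Å after the turn. The forecast of 1.45 Å for the axis at the transition state turned out 0.02 Å too long. Before the turn the angle sum at N5 is 360°, at the saddle point about 340°, after the turn 356°. Only one of the two paths over the top was calculated. C6-O3 moves from 1.22 Å before the turn to 1.21 Å at the saddle and to 1.22 Å after the turn, and C6-C1 is 1.48 Å at the saddle, against 1.50 Å before the turn and 1.49 Å after the turn.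

Gas-phase electronic energy is meant, counted from the first minimum. The turn costs a barrier of 14.8 kcal/mol. The path was followed from one starting conformer. The end lies at -0.8 kcal/mol against the start, which counts as level. For the barrier the guess was 14.0 kcal/mol, 0.8 kcal/mol too low. OrbMol v2 mimics ωB97M-V/def2-TZVPD.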